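The groups at the reacting atoms can be read off the reaction as drawn: `[CH:7]#[N+:1][O-:9].CC(=O)O[CH:5]=[C:3](C)C>>CC(=O)O[C@H:5]1[O:9][N:1]=[CH:7][C:3]1(C)C`. As drawn, from left to right, this step is a 1,3-dipolar cycloaddition of a nitrile oxide to an alkene.

What does the nitrile oxide bring? Its carbon, C7, bears one hydrogen and no other substituent, and a triple bond joins it to N1. N1 carries the formal positive charge. O9, joined to N1 by a single bond, carries the formal negative charge.

And the alkene? Its double bond joins C5 and C3. C5 bears one hydrogen and the oxygen of an acetyloxy group, so the ester group is attached through that oxygen directly to the double bond. C3 bears two methyl groups and no hydrogen.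

Which atoms become joined? Two bonds form. C7-C3 is a new bond, from the carbon of the nitrile oxide to the alkene carbon with the two methyl groups. O9-C5 is a new bond, from the oxygen of the nitrile oxide to the alkene carbon with the acetyloxy group. Both belong to the same step, and no atom leaves either molecule.

What becomes of the bonds already present? C3-C5 drops to a single bond. C7-N1 drops from a triple to a double bond. N1-O9 is drawn as a single bond on both sides of the arrow, and the formal charges on N1 and O9 are gone.

What is new in the product? It holds a five-membered ring, closed through O9. C5 now bears two oxygens, O9 and that of the acetyloxy group, and is drawn as a stereocentre. C3 now bears four carbons.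

On geometries from B3LYP-D3(BJ)/def2-SVP throughout: electronic energies in the gas phase, with barriers from the separated molecules. This step's barrier reads 19.3 kcal/mol at B3LYP/def2-SVP and 12.8 kcal/mol at B3LYP-D3(BJ)/def2-SVP, a move by -6.5 kcal/mol. Eight of ten of the 1,453 steps of its class computed alike show a move between -9.1 kcal/mol and -6.3 kcal/mol, with a median of -7.7 kcal/mol: this step lies inside that span. What to allow for on a next step of this class computed alike: 1.4 kcal/mol around the barrier at B3LYP/def2-SVP with the class's median added, as in eight of ten or more of these steps. On this step itself 19.3 kcal/mol with the median added gives 11.6 kcal/mol, 1.2 kcal/mol from the 12.8 kcal/mol at B3LYP-D3(BJ)/def2-SVP: within that allowance.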